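A forecaster shown these structures would look at the silicon atom and at the five-membered ring that carries it. The reaction as drawn is `c1ccc(C[C:7]2=[CH:9][CH:5]=[CH:3][C@@H:6]2[SiH3:4])cc1>>c1ccc(C[C:7]2=[CH:6][C@@H:3]([SiH3:4])[CH:5]=[CH:9]2)cc1`. As drawn, from left to right, this step is a [1,5]-sigmatropic shift of a silyl group around a cyclopentadiene ring. In the reactant, `[SiH3:4][C@H:6]1[CH:3]=[CH:5][CH:9]=[C:7]1Cc1ccccc1`, the silyl group stands on C6, the one saturated ring carbon. C6 is bonded to C7, which bears the benzyl group, and to C3, the end of the diene. The double bonds of the ring are C9-C7 and C3-C5, and the single bond C5-C9 joins them. In the product, `[SiH3:4][C@H:3]1[CH:5]=[CH:9][C:7](Cc2ccccc2)=[CH:6]1`, the silyl group stands on C3, and the benzyl group has stayed on C7. Reading the two drawings side by side, Si4-C6 breaks and Si4-C3 forms. In the ring, C6-C7 rises to a double bond, C5-C9 rises to a double bond, C3-C5 drops to a single bond and C9-C7 drops to a single bond.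

The forecaster reasoned that a large, electropositive and polarizable silicon should be well suited to bridge two carbons in a three-center arrangement. It reasoned that the carbon framework would need little distortion because the five-membered ring would already hold C3 and C6 close together. From there the forecaster judged that the step should be intrinsically easy, with a barrier well beneath those of the corresponding hydrogen or alkyl shifts. The forecaster thought that the benzyl group would be a spectator to the electronics because it would stay on an unsaturated carbon on both sides. It reasoned that the product should be very slightly more stable because the silyl group would move away from the benzyl-bearing carbon to a carbon between two unsubstituted ring positions. The forecaster pictured a nearly thermoneutral step with a bridged transition structure. It concluded that the transition state should be central with silicon roughly midway between C3 and C6. Both partial bonds should be stretched well beyond a normal silicon-carbon single bond. The forming bond to C3 should be slightly longer than the breaking bond to C6 because the reactant would be marginally higher in energy.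

How high is the climb? What follows is electronic energy at ωB97M-V/def2-TZVP on geometries from B3LYP-D3(BJ)/def2-SVP in the gas phase wherever nothing else is named, with each barrier counted from the minimum at the reactant end of the path. For this shift the calculation finds a barrier in electronic energy above the minimum at the reactant end of the path at ωB97M-V/def2-TZVP//B3LYP-D3(BJ)/def2-SVP in the gas phase that comes to 12.8 kcal/mol. The blind forecast of 14.0 kcal/mol for the barrier in electronic energy above the minimum at the reactant end of the path at ωB97M-V/def2-TZVP//B3LYP-D3(BJ)/def2-SVP in the gas phase came out 1.2 kcal/mol too high, which counts as a hit. For the step as a whole the computed balance is a 0.0 kcal/mol reaction energy in electronic energy between the minima at the two ends of the path at ωB97M-V/def2-TZVP//B3LYP-D3(BJ)/def2-SVP in the gas phase. The path has a single stage.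

How far does silicon stand from the two ring carbons at the saddle point? The silicon starts out bound to C6, with Si4-C6 measuring 1.93 Å at the reactant end of the path. The saddle point has Si4-C6 measuring 2.16 Å at the transition state; the forecast of 2.22 Å for Si4-C6 came out 0.06 Å too long, which counts as a hit. On the receiving side, the bond to C3 is complete with Si4-C3 measuring 1.92 Å at the product end of the path. The optimised saddle point has Si4-C3 measuring 2.14 Å at the transition state. The forecast of 2.30 Å for Si4-C3 came out 0.16 Å too long. Si4-C3 at the transition state, 2.14 Å, and Si4-C6, 2.16 Å, are about the same.

What remains is the electronic look of the saddle point. By bond order is meant the Wiberg bond order in the IAO basis, by charge the IAO charge, at B3LYP-D3(BJ)/def2-SVP. The two bonds to silicon show a bond order of 0.45 for Si4-C3 at the transition state and a bond order of 0.41 for Si4-C6. Two of the ring bonds stand at a bond order of 1.34 for C6-C7 and a bond order of 1.46 for C5-C9. The remaining two stand at a bond order of 1.32 for C3-C5 and a bond order of 1.41 for C9-C7. The migrating atom carries a charge of 0.64 e on Si4 at the reactant end of the path and a charge of 0.69 e on Si4 at the transition state. The carbon that releases it has a charge of -0.36 e on C6 at the reactant end of the path and a charge of -0.25 e on C6 at the transition state. The carbon that receives it has a charge of -0.16 e on C3 at the reactant end of the path and a charge of -0.25 e on C3 at the transition state. Si4-C3 has covered 53% of the way to its product bond order, and Si4-C6 has covered 53% of the way to its product bond order. The two forming and breaking bonds have made 53% of their change in bond order on average, with a synchronicity of 1.00 at the transition state. The blind forecast that the transition state would be central holds: the transition state is central.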